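Student: Which atoms and bonds change in this step, and what sits on them?

Tutor: Start with the groups at the reacting atoms in the step as drawn: `COC(=O)C[N-:1]/[N+:7](C)=[N:5]/C.C[CH:6]=[CH2:4]>>COC(=O)C[N:1]1[N:7](C)[N:5](C)[CH2:4][C@@H:6]1C`. The step drawn here, read from left to right, is a 1,3-dipolar cycloaddition of an azimine to an alkene. On the left, the azimine `C/[N:5]=[N+:7](\C)[N-:1]CC(=O)OC` is an open chain of three nitrogens: N1, N7 and N5. N1 carries the formal negative charge and a methylene group, and that methylene carries a methyl ester. N7, the middle atom, carries the formal positive charge and a methyl group. N5 is joined to N7 by a double bond and carries a methyl group of its own. The alkene is propene, `[CH2:4]=[CH:6]C`: C4 is its methylene end, C6 bears one hydrogen and a methyl group, and C4-C6 is its double bond. On the right stands one molecule, `COC(=O)C[N:1]1[C@@H:6](C)[CH2:4][N:5](C)[N:7]1C`, with a saturated ring of five atoms: three nitrogens and two carbons. The methylene end C4 is bonded to N5 in the new bond N5-C4. C6, the carbon with the methyl group, is bonded to N1, the nitrogen with the ester side chain, in the new bond N1-C6. N5-N7 drops to a single bond, and C4-C6 drops to a single bond. The product carries no formal charge, and C6 is drawn as a stereocentre with a defined configuration.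

Reaction energies are differences between the separate, relaxed molecules of the two sides; the energies are electronic, in the gas phase; the geometries come from B3LYP-D3(BJ)/def2-SVP and stay the same at both levels. This step's reaction energy reads -32.5 kcal/mol at B3LYP-D3(BJ)/def2-SVP and -34.0 kcal/mol at ωB97M-V/def2-TZVP; the shift is -1.5 kcal/mol. For this class (232 counted steps), the shift has a median of -1.5 kcal/mol, eight of ten from -2.9 kcal/mol to -0.2 kcal/mol; this step, one of those counted, lies inside that span. On a further step of the class, the class's rule gives its reaction energy at ωB97M-V/def2-TZVP as the one at B3LYP-D3(BJ)/def2-SVP less 1.5 kcal/mol, usually to within 1.4 kcal/mol (how far the span above reaches from its median); that margin is on the change of level alone. Worked on this step, -32.5 kcal/mol less 1.5 kcal/mol makes -34.0 kcal/mol: the value at ωB97M-V/def2-TZVP, to the tenth.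

How often such an estimate holds was counted on some computed cases of the class; for further cases it may hold less often.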